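`C[CH:8]=[N+:4]=[N-:3].Fc1ccc([C:2](c2ccccc2)=[S:6])cc1`

The ring at issue has five atoms, C8, N4, N3, C2 and S6, and it stands complete on the right of this reaction: `C[CH:8]=[N+:4]=[N-:3].Fc1ccc([C:2](c2ccccc2)=[S:6])cc1>>C[C@H:8]1[N:4]=[N:3][C@:2](c2ccccc2)(c2ccc(F)cc2)[S:6]1`. As drawn, from left to right, this step is a 1,3-dipolar cycloaddition of a diazo compound to a thiocarbonyl group. The other way round in which these two partners could join is not computed here, so this calculation says nothing on which way round is preferred. On the left stand two separate molecules. The diazo compound is a chain of three atoms, C8, N4 and N3, with a formal positive charge on N4 and a formal negative charge on N3; C8 is its carbon end and N3 its nitrogen end. The other molecule is a diaryl thioketone, with C2 doubly bonded to S6. On the right stands one neutral molecule, whose ring holds two carbons, two nitrogens and one sulfur. Two bonds form: C8-S6 joins the carbon end of the diazo compound to the sulfur, and N3-C2 joins its nitrogen end to the thiocarbonyl carbon. The C8-N4 bond drops to a single bond, and the S6-C2 bond drops to a single bond. The formal charges on N4 and N3 are gone from the product as drawn. C8 carries a methyl group and a hydrogen. C2 carries a phenyl ring and a fluorophenyl ring, its fluorine para to C2. On the product side C8 and C2 each hold four different groups, and the drawing specifies the configuration at both of these stereocentres. For both reaction energies the reactant side's energy is taken off the product side's: a difference between the separate, relaxed molecules of the two sides; energies, geometries and harmonic frequencies alike come from B3LYP-D3(BJ)/def2-SVP, gas phase; throughout this class two molecules become one. This step has an electronic reaction energy of -25.5 kcal/mol; with zero-point energy it stands at -22.2 kcal/mol: a correction of +3.3 kcal/mol. The correction is a change in zero-point energy, the energy that every vibration keeps even at absolute zero: two molecules end as one, so free motion has turned into further vibrations, and the product side holds more zero-point energy. Taking every class together, over 22,029 computed steps in which two molecules become one, none larger than 28 non-hydrogen atoms, the median correction is +4.5 kcal/mol, four in five from +3.4 kcal/mol to +5.6 kcal/mol; so a step of no known class is estimated by its electronic reaction energy plus 4.5 kcal/mol, with 1.1 kcal/mol as the margin. That count is mostly of cycloadditions, though, and a whole class of any kind can lie outside its margin. +4.0 kcal/mol is the median correction of 71 counted steps of this one class; four in five of them lie from +3.4 kcal/mol to +4.7 kcal/mol; this step lies under that range. With the class known, add 4.0 kcal/mol to a further step's electronic reaction energy to get the one with zero-point energy, with a margin of 0.7 kcal/mol (how far that range reaches from its median); such a margin covers the correction alone and says nothing of how accurate either reaction energy is. For this step the coarser estimate is -21.0 kcal/mol, the computed value -22.2 kcal/mol: 1.2 kcal/mol away, outside the coarser rule's margin of 1.1 kcal/mol. With the class's median instead, -25.5 kcal/mol plus 4.0 kcal/mol makes -21.5 kcal/mol, 0.7 kcal/mol away from the computed -22.2 kcal/mol, inside the class's margin of 0.7 kcal/mol; the nearer estimate is the class's; since the class's margin is the longer side of the class's range, a step beyond the end nearer the median can still lie inside that margin. On the same geometries the more reliable ωB97M-V/def2-TZVP gives this step an electronic reaction energy of -33.3 kcal/mol.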